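Seeing `C[SiH:9](C)[C:5](c1ccc(C#N)cc1)=[O:6]>>C[SiH:9](C)[O:6][C:5]c1ccc(C#N)cc1`, the forecaster pictured silicon bridging C5 and O6 on its way across.

The step drawn here, read from left to right, is a 1,2-shift of silicon from carbon to oxygen in an acylsilane.

What does the drawing itself settle? Si9 carries two methyl groups and a hydrogen, and it is bonded to C5, the carbonyl carbon. C5 also carries a benzene ring with a cyano group in the para position. O6 is the carbonyl oxygen. On the right of the arrow Si9-C5 breaks, Si9-O6 forms and C5-O6 drops to a single bond. That leaves C5 divalent, bonded to O6 and to the ring.

What should that change cost? The forecaster reasoned that the silicon-oxygen bond would be much stronger than the silicon-carbon bond lost. It reasoned that this gain would be spent on turning a carbonyl into a divalent carbon. The forecaster concluded that the product would lie well above the reactant.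

What should the transition state look like? The forecaster inferred that an uphill step would have a transition state closer to the product than to the reactant. Si9-C5 should be stretched beyond a normal silicon-carbon bond. Si9-O6 should already be fairly short. The forecaster concluded that the transition state would be late, and it guessed a value for each of the two distances.

How high should the barrier be? The forecaster guessed a figure from the kind of shift and from the cyano-bearing ring on the product.

How far apart do the two ends of the path lie? Here the level is M06-2X/def2-TZVP//B3LYP-D3(BJ)/def2-SVP in the gas phase, energies are told in electronic energy and a barrier is measured from the minimum at the reactant end of the path, save where something else is named. The calculation gives a reaction energy of 23.4 kcal/mol between the minima at the two ends of the path, in electronic energy at M06-2X/def2-TZVP//B3LYP-D3(BJ)/def2-SVP in the gas phase.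

And how high is the saddle point between them? It stands at a barrier of 30.2 kcal/mol above the minimum at the reactant end of the path, in electronic energy at M06-2X/def2-TZVP//B3LYP-D3(BJ)/def2-SVP in the gas phase. The blind forecast of 29.0 kcal/mol for the barrier in electronic energy above the minimum at the reactant end of the path at M06-2X/def2-TZVP//B3LYP-D3(BJ)/def2-SVP in the gas phase came out 1.2 kcal/mol too low, which counts as a hit.

What kind of path leads there? The optimised saddle point has a single imaginary frequency of 172i cm-1. The path has a single stage.

What happens to the bond that breaks? The acylsilane has an Si9-C5 distance of 1.95 Å at the reactant end of the path, and the saddle point has an Si9-C5 distance of 2.05 Å at the transition state. The forecast of 2.30 Å for Si9-C5 came out 0.25 Å too long.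

What of the bond that forms? The product has an Si9-O6 distance of 1.74 Å at the product end of the path, and the saddle point has an Si9-O6 distance of 1.86 Å at the transition state. The forecast of 1.88 Å for Si9-O6 came out 0.02 Å too long, which counts as a hit.

Where does the charge go on the way up? The bond orders are of Wiberg's kind, in the IAO basis and the charges are IAO charges, at B3LYP-D3(BJ)/def2-SVP. The calculation has a charge of 0.88 e on Si9 at the reactant end of the path, then a charge of 1.10 e on Si9 at the transition state. The carbon shows a charge of 0.12 e on C5 at the reactant end of the path, then a charge of 0.02 e on C5 at the transition state. The oxygen shows a charge of -0.39 e on O6 at the reactant end of the path, then a charge of -0.47 e on O6 at the transition state.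

How is the motion across the saddle point shared out? Si9-O6 makes up 47% of the stretching of the two forming and breaking bonds in the imaginary mode, and Si9-C5 makes up 53% of the stretching of the two forming and breaking bonds in the imaginary mode.

Which end of the path does the saddle point lean toward? Its bonds stand at a bond order of 0.41 for Si9-O6 at the transition state, a bond order of 0.49 for Si9-C5 and a bond order of 1.56 for C5-O6. Si9-O6 has covered 59% of the way to its product bond order, and Si9-C5 has covered 45% of the way to its product bond order. The two forming and breaking bonds have made 52% of their change in bond order on average, and the calculation adds a synchronicity of 0.86 at the transition state. The blind forecast that the transition state would be late does not hold: the saddle point is central.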